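`C[S@:1]([CH2:4][C:5](C=O)=[CH2:7])=[O:9]>>C[S:1][O:9][CH2:7][C:5](C=O)=[CH2:4]`

`C[S@@:1]([CH2:4][C:5](F)=[CH2:7])=[O:9]>>C[S:1][O:9][CH2:7][C:5](F)=[CH2:4]`

Read from left to right, both reactions drawn here are of one class: each is a [2,3]-sigmatropic rearrangement of an allylic sulfoxide or selenoxide (the Mislow-Evans type).

One group separates the two structures: C5 carries a formyl group in the formyl member and a fluorine atom in the fluoro member. Each reactant is an allylic sulfoxide. S1 bears a methyl group, the oxygen O9 and the methylene carbon C4; C4 is joined to C5, and C5 is double-bonded to the methylene end C7. In both reactions, C7-O9 forms and C4-S1 breaks. C5-C4 rises to a double bond, while C7-C5 and S1-O9 each drop to a single bond. The changed group stands on C5, an atom outside the two bonds that form or break and next to C4 and C7, each of which gains or loses one of them. Each product is an allylic sulfenate ester: the methyl-bearing S1 is bonded to O9, O9 to C7, and the group remains on C5.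

No structure is optimised anew for either level: the geometries are those of B3LYP-D3(BJ)/def2-SVP; a barrier means, for both members, the height above the reactant at its lowest located minimum; gaps of 1.0 kcal/mol or less are left uncalled; every barrier below is an electronic energy in the gas phase.

At B3LYP-D3(BJ)/def2-SVP the calculation gives 13.2 kcal/mol for the formyl member and 14.4 kcal/mol for the fluoro member; the gap is 1.2 kcal/mol, and the lower barrier is the formyl member's.

For the formyl member the barrier at B3LYP-D3(BJ)/def2-TZVP is 20.3 kcal/mol, for the fluoro member it is 21.7 kcal/mol: the formyl member has the lower barrier, by 1.4 kcal/mol.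

The barriers move by +7.1 kcal/mol for the formyl member and by +7.3 kcal/mol for the fluoro member between B3LYP-D3(BJ)/def2-SVP and B3LYP-D3(BJ)/def2-TZVP: the gap (the fluoro member's barrier less the formyl member's) goes from +1.2 kcal/mol to +1.4 kcal/mol and so moves by 0.2 kcal/mol.

Over 155 counted pairs, made of 130 reactions of this class, the sizes of the moves have these medians: 6.2 kcal/mol for a barrier, 0.6 kcal/mol for a gap; for eight of ten gaps the move is 1.2 kcal/mol or less; the order that is called at B3LYP-D3(BJ)/def2-SVP, in 99 pairs, stands at B3LYP-D3(BJ)/def2-TZVP in 81, is turned round in none and is too close to call in 18; this pair is one of those counted.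

When a further pair of the class is taken up, take the gap at B3LYP-D3(BJ)/def2-SVP as the estimate of the gap at B3LYP-D3(BJ)/def2-TZVP, usually to within 1.2 kcal/mol; the barriers themselves move at least twice as far: 6.2 kcal/mol in the median against 0.6 kcal/mol; how true either level is lies outside these numbers.

This pair's gap moves by 0.2 kcal/mol, within the allowance of 1.2 kcal/mol; the formyl member has the lower barrier at B3LYP-D3(BJ)/def2-SVP and at B3LYP-D3(BJ)/def2-TZVP alike: the order holds.

How often such an estimate holds was counted on some computed cases of the class; for further cases it may hold less often.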